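Start with what is drawn. The reactant `C[C:9](N)(O)[CH:5]=[O:3]` is an aldehyde whose formyl carbon C5 carries the hydrogen H5 and the oxygen O3. Its neighbour C9 has no hydrogen of its own: it bears a methyl group, an amino group and a hydroxyl group, and its fourth bond goes to C5. The products are carbon monoxide, `[O+:3]#[C-:5]`, and `C[CH:9](N)O`, in which the former H5 sits on C9. The whole change is `C[C:9](N)(O)[CH:5]=[O:3]>>[O+:3]#[C-:5].C[CH:9](N)O`. Reading off the bonds: C9-H5 forms, C5-H5 breaks, and C9-C5 breaks. The three reacting atoms C9, C5 and H5 make a ring of three atoms at the transition state.

What would one expect from these structures alone? The forecaster reasoned that no intermediate could lie between the bond changes, since a bare acyl fragment or a free hydrogen would cost too much energy, so that the path should run through one transition state. The forecaster thought the amino and hydroxyl lone pairs on C9 would feed the centre that receives H5, and it thought the methyl group would add a push of the same kind. It reasoned that the same groups would soften the link between C9 and C5 already in the starting aldehyde. The forecaster concluded that the barrier should come down against a plain aldehyde, yet it expected a costly step, since a carbon-carbon bond must go and a hydrogen must cross with no acid or base to help. On the sequence, the forecaster argued that C9-C5 should stretch before C9-H5 closes, because the hydrogen could not bridge until the two carbons had moved apart. The transition state was expected to be central.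

Now the calculation, from the reactant end to the product end. Two conventions come ahead of the numbers: barriers are counted from the minimum at the reactant end of the path; unless something else is named they are given in electronic energy, in the gas phase, at B3LYP-D3(BJ)/def2-SVP; and the bond orders are of Wiberg's kind, in the IAO basis.

The place to look is the top of the path, at the position of H5 between its two carbons and at the gap between C9 and C5. 25% into the stretch of the path in which the bonds change, the electronic energy at B3LYP-D3(BJ)/def2-SVP in the gas phase stands at 79.5 kcal/mol above the minimum at the reactant end of the path; C9-H5 is 1.75 Å long (bond order 0.06), C5-H5 is 1.09 Å long (0.83), C9-C5 is 2.11 Å long (0.60). This is the saddle point itself, and the climb to it comes out as a 79.5 kcal/mol barrier in electronic energy above the minimum at the reactant end of the path at B3LYP-D3(BJ)/def2-SVP in the gas phase. A single-point energy on the same geometry gives an 84.7 kcal/mol barrier in electronic energy above the minimum at the reactant end of the path at ωB97M-V/def2-TZVP//B3LYP-D3(BJ)/def2-SVP in the gas phase. As to the height: the blind forecast of 68.0 kcal/mol for the barrier in electronic energy above the minimum at the reactant end of the path at B3LYP-D3(BJ)/def2-SVP in the gas phase came out 11.5 kcal/mol too low.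

Where on the path does this summit sit? The blind forecast that the transition state would be central does not hold: judged by how far the bond changes have come, the transition state is early.

How do the three bonds stand against each other there? The calculation finds that C9-C5 is further along than C9-H5 at the transition state, while C5-H5 and C9-H5 are about equally far along at the transition state. Along the whole path, C9-C5 reaches half of its change at 32% of the stretch of the path in which the bonds change, and C9-H5 reaches half of its change at 37% of that stretch. On the sequence of these two, the blind forecast that C9-C5 would change before C9-H5 along the path has the numbers leaning in its favour: they put C9-C5 ahead, though not by enough on every measure for a firm call.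

Regarding the number of stages, the forecast that the path would run in one stage holds: the path runs in one stage.

What remains is the far end, where the thing to check is the distance of the departing carbon monoxide from C9 and from H5. 98% into the stretch of the path in which the bonds change, the electronic energy at B3LYP-D3(BJ)/def2-SVP in the gas phase stands at 13.5 kcal/mol above the minimum at the reactant end of the path; C9-H5 is 1.10 Å long (bond order 0.87), C5-H5 is 1.96 Å long (0.06), C9-C5 is 2.93 Å long (0.04).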